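`Fc1ccccc1[C@@H:3]([CH3:9])[O:1][CH:5]=[O:7]>>Fc1ccccc1[CH:3]=[CH2:9].[O:1]=[CH:5][OH:7]`

`COc1ccccc1[C@@H:3]([CH3:9])[O:1][CH:5]=[O:7]>>COc1ccccc1[CH:3]=[CH2:9].[O:1]=[CH:5][OH:7]`

The two reactions shown share their class: either one, taken from left to right as drawn, is an ester pyrolysis (syn elimination of an acid from a carboxylic or carbonic ester).

One group separates the two structures: the benzene ring on C3 carries a fluorine atom in the 2-fluorophenyl member and a methoxy group in the 2-methoxyphenyl member. On the left-hand side of each reaction stands one molecule, a formate ester. Its C3 carries the ring, the methyl carbon C9 and the oxygen O1, and O1 is bonded to C5, which has a double bond to O7. H9 is one of the hydrogens on C9. On the right-hand side stand two molecules: a substituted styrene, with the ring on C3 and a methylene end at C9, and formic acid.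

The right-hand side has the H9-O7 bond, which is new, and the H9-C9 and C3-O1 bonds are gone. C9-C3 rises to a double bond, O1-C5 rises to a double bond, and C5-O7 drops to a single bond.

The ring stands on C3, an atom whose bonds change, on both sides of both reactions. The fluorine atom or methoxy group sits one atom further off, on the ring carbon next to the one bonded to C3.

The structures of reactants and products were optimised once, at B3LYP-D3(BJ)/def2-SVP, and their harmonic frequencies come from that level too; lower means further towards the negative; at 1.0 kcal/mol or less apart, two reaction energies are too close to call; the reaction energies compared come from the single level B3LYP-D3(BJ)/def2-SVP, for the gas phase; both reaction energies are defined alike: the difference between the separate, relaxed molecules of the two sides, with the left-hand side subtracted; the conditions behind a free energy are an ideal gas at 1 atm for each molecule, and 298.15 K; where one molecule becomes two, vibration is traded for the free motion of a further molecule, and the entropy so gained puts the reaction energy in free energy below the electronic one.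

The 2-fluorophenyl member's reaction energy in electronic energy amounts to 19.6 kcal/mol, the 2-methoxyphenyl member's to 20.6 kcal/mol, 1.0 kcal/mol from each other: no lower member is named.

In free energy, 4.8 kcal/mol is computed as the reaction energy of the 2-fluorophenyl member, 6.0 kcal/mol as that of the 2-methoxyphenyl member; the 2-fluorophenyl member's reaction energy is the lower of the two, by 1.2 kcal/mol.

Run the 2-methoxyphenyl member's reaction forwards and the 2-fluorophenyl member's backwards, on paper: the energy of that exchange is the 2-methoxyphenyl member's reaction energy less the 2-fluorophenyl member's.

On going from electronic energy to free energy the reaction energy of the 2-fluorophenyl member shifts by -14.8 kcal/mol, the one of the 2-methoxyphenyl member by -14.6 kcal/mol; the difference reads +1.0 kcal/mol in electronic energy and +1.2 kcal/mol in free energy and so changes by 0.2 kcal/mol.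

For 156 counted pairs from 168 reactions of the class, one reaction energy shifts by 14.8 kcal/mol and a pair's difference by 0.5 kcal/mol (median sizes); in eight pairs out of ten the difference changes by 1.0 kcal/mol at most; ranking is possible in electronic energy for 87 pairs: in free energy the ranking comes out the same in 72, opposite in none, too close to call in 15; the pairs counted for the class include this pair.

For one more pair from the class, no correction is applied: the difference in electronic energy is taken over in free energy, and eight times out of ten that misses by 1.0 kcal/mol or less; the lower member stays the lower in 72 of 87 pairs that can be ranked; single reaction energies are shifted at least twice as much, 14.8 kcal/mol against 0.5 kcal/mol in the median; the counts compare one setting with the other and give no verdict on the harmonic treatment.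

This pair's own difference changes by 0.2 kcal/mol between the two settings, within the rule's 1.0 kcal/mol; and a ranking is possible in free energy (the 2-fluorophenyl member lower) but not in electronic energy.

How often such an estimate holds was counted on some computed cases of the class; for further cases it may hold less often.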